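`COC(=O)[C:9](S(C)(=O)=O)=[N+:4]=[N-:5].FC(F)(F)C[C:8]#[CH:3]`

For my own notes, the ring to keep in view is the ring of the reacting atoms at the saddle point, five atoms in all: C9, N4, N5, C3 and C8. They come from this reaction: `COC(=O)[C:9](S(C)(=O)=O)=[N+:4]=[N-:5].FC(F)(F)C[C:8]#[CH:3]>>COC(=O)[C@:9]1(S(C)(=O)=O)[N:4]=[N:5][CH:3]=[C:8]1CC(F)(F)F`. The step drawn here, read from left to right, is a 1,3-dipolar cycloaddition of a diazo compound to an alkyne.

The left-hand molecule is the diazo compound. C9 carries the diazo unit, with N4 in the middle bearing the formal plus charge and N5 at the end bearing the formal minus charge. Besides that unit, C9 holds two groups: a methyl ester, attached through its carbonyl carbon, and a methylsulfonyl group, attached through sulfur. So C9 has no hydrogen on it.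

The other molecule is a terminal alkyne, with its triple bond between C8 and C3. C3 is the end carbon and bears one hydrogen. C8 is the inner carbon and bears a methylene group, and that methylene carries the trifluoromethyl group.

Now the bonds. C9-C8 forms, joining the diazo carbon to the substituted alkyne carbon. N5-C3 forms, joining the end nitrogen to the end alkyne carbon. Those are the two bonds that form. C9-N4 drops to a single bond, and C8-C3 drops to a double bond. N4-N5 is drawn double on both sides of the arrow.

The product has a new ring of five atoms and no formal charges. C9 is now a stereocentre, drawn as one configuration, with four attachments: the ester, the sulfonyl group, N4 and C8. C8 still bears the methylene arm, and C3 still bears its hydrogen.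

Counted from the separated molecules; in this class two molecules meet at the saddle point; all at B3LYP-D3(BJ)/def2-SVP in the gas phase, the geometries and harmonic frequencies too. Vibrations keep half a quantum each even at absolute zero: the zero-point energy; its change on the way to the saddle point goes into the barrier. This reaction's barrier: 11.1 kcal/mol in electronic energy, 11.8 kcal/mol with zero-point energy; the correction is +0.7 kcal/mol. 227 reactions counted for the class: a median correction of +0.8 kcal/mol, four in five between +0.5 kcal/mol and +1.2 kcal/mol. Among these reactions a correction of +0.8 kcal/mol brought the electronic barrier to the one with zero-point energy, within a margin of 0.4 kcal/mol, in at least four cases in five. This reaction's own sum, 11.9 kcal/mol, misses the computed 11.8 kcal/mol by 0.1 kcal/mol: inside the margin. On the same geometries the more reliable ωB97M-V/def2-TZVP gives this step an electronic barrier of 18.8 kcal/mol.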